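Question: for the rearrangement `C=[C:4]1C[C@@:2]1(N)[C:5](N)=[O:3]>>C=[C:4]1C[C:2](N)=[C:5](N)[O:3]1`, what would one forecast from the structures alone for the barrier, for the two changing distances and for the look of the transition state, and what does the calculation give?

The forecaster could see the drawn structures, the bonds that change, the method and the medium; it saw no number of the calculation. The reactant `C=[C:4]1C[C@@:2]1(N)[C:5](N)=[O:3]` is a three-membered ring with a methylene group outside the ring on C4. C2 bears an amino group and the amide carbon C5, which bears O3 and a second amino group. In the product `C=[C:4]1C[C:2](N)=[C:5](N)[O:3]1` a five-membered ring holds O3. Between the two pictures C2-C4 breaks and C4-O3 forms, while C2-C5 rises to a double bond and C5-O3 drops to a single bond. The reacting atoms C2, C4, O3 and C5 make up a ring of four.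

The forecaster reasoned that positive charge gathering on C2 would be spread out by the amino lone pair and, mistakenly, by the neighbouring carbonyl group, which is an electron acceptor and destabilises such a charge. On that mistaken premise it thought that this spreading would push electron density onto O3 and should make O3 attack C4, though positive charge on C2 would in fact draw density away from O3. The forecaster argued that C4 would have to act as a poorly stabilised carbanion-like vinylic centre, so that bond breaking should not run ahead of bond making. The forecaster concluded that neither the breaking nor the making would be close to complete at the saddle point. On the energy, the forecaster expected the opening of the small ring and a more stable product to pull the barrier down. It also reasoned that a shift through a four-centred arrangement with a vinylic terminus should not be cheap.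

Now the calculation, geometry before energy. The saddle point shows lengths of 2.18 Å for C4-O3 and 2.15 Å for C2-C4 at the transition state. For what comes next, by bond order is meant the Wiberg bond order in the IAO basis, by charge the IAO charge, at B3LYP-D3(BJ)/def2-SVP on the data set's geometries. The calculation gives C4-O3 with a bond order of 0.26 at the transition state and C2-C4 with a bond order of 0.32. The other two bonds of the four-atom ring appear as C2-C5 with a bond order of 1.22 and C5-O3 with a bond order of 1.41. On how much each has changed: C4-O3 stands at 25% of its change in bond order, and C2-C4 stands at 67% of its change in bond order. By this measure, the guess that bond breaking would not run ahead of bond making does not hold. On the pair: the two forming and breaking bonds have made 46% of their change in bond order on average. The charges come out as 0.17 e on C4, -0.09 e on C2 and -0.52 e on O3. On these charges, the guess of a positive C2 and a carbanion-like C4 does not hold.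

For the energies a convention is needed: energies are given in electronic energy at B3LYP-D3/TZVP in the gas phase, unless something else is named, and a barrier is counted from the reactant as the data set optimised it on its own. Bond orders and charges are ours, at B3LYP-D3(BJ)/def2-SVP on the geometries of the RGD1 data set; the energies are that set's own, at B3LYP-D3/TZVP; the set assigned the saddle point to this reaction with a trained classifier, and it reports no path followed from it at a DFT level. The calculation gives a barrier in electronic energy at B3LYP-D3/TZVP in the gas phase (above the reactant as the data set optimised it on its own) that comes to 50.4 kcal/mol. For the two sides it gives a reaction energy in electronic energy at B3LYP-D3/TZVP in the gas phase (between the molecules of the two sides, each as the data set optimised it on its own) that comes to -1.8 kcal/mol. For the way back it gives a reverse barrier in electronic energy at B3LYP-D3/TZVP in the gas phase (above the product as the data set optimised it on its own) that comes to 52.2 kcal/mol.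

The verdicts, item by item. On the forming bond: the blind forecast of 2.00 Å for C4-O3 at the transition state was 0.18 Å too short. On the breaking bond: the forecast of 2.20 Å for C2-C4 was 0.05 Å too long, which counts as a hit. On the position of the saddle point: the blind forecast that the transition state would be central holds: the saddle point is central. On the barrier: the blind forecast of 35.0 kcal/mol for the barrier in electronic energy at B3LYP-D3/TZVP in the gas phase (above the reactant as the data set optimised it on its own) was 15.4 kcal/mol too low.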